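`C[C:9]1=[CH:3][CH2:8][S:2](=O)(=O)[CH2:4][CH:5]=[C:10]1C#N>>C/[C:9]([CH:3]=[CH2:8])=[C:10](\C#N)[CH:5]=[CH2:4].O=[S:2]=O`

`C[C:9]1=[CH:3][CH2:8][S:2](=O)(=O)[CH2:4][CH:5]=[C:10]1C=O>>C/[C:9]([CH:3]=[CH2:8])=[C:10](\C=O)[CH:5]=[CH2:4].O=[S:2]=O`

Read from left to right, both reactions drawn here are of one class: each is a cheletropic loss of sulfur dioxide from a 2,7-dihydrothiepine 1,1-dioxide to a hexa-1,3,5-triene whose middle double bond is cis along the chain.

The cyano member and the formyl member differ at a single position: the group on C10, which is a cyano group in the one and a formyl group in the other. Each reactant is a seven-membered ring of six carbon atoms and one sulfur atom. That sulfur atom carries two oxygen atoms and stands between two methylene groups. The ring also holds two carbon-carbon double bonds, C9 bears a methyl group, and C10 bears the group that is changed. In both members two bonds break, C8-S2 and C4-S2, and S2 departs with its two oxygen atoms. Within the carbon framework, C8-C3, C9-C10 and C5-C4 each rise to a double bond. C3-C9 and C10-C5 each drop to a single bond. No bond to the changed group breaks, and none breaks at C10. That atom is joined to C5, and C5 is joined to C4, so the group stands next to an atom one bond away from a carbon that is bonded to sulfur in the reactant. The products of each member are sulfur dioxide and an open six-carbon triene running from C8 to C4, with the methyl group on C9 and the changed group on C10.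

The numbers compared are barriers at B3LYP-D3(BJ)/def2-SVP in the gas phase; either member's barrier starts from the reactant at its lowest located minimum; the geometries come from B3LYP-D3(BJ)/def2-SVP for both kinds of energy, the harmonic frequencies from the same level; no lower barrier is named where the two lie within 1.0 kcal/mol; 298.15 K and 1 atm, ideal gas, are the conditions of the free energies.

The cyano member's barrier stands at 21.3 kcal/mol and the formyl member's at 22.3 kcal/mol in electronic energy; the gap, 1.0 kcal/mol, is too close to call.

In free energy the calculation gives 16.4 kcal/mol for the cyano member and 17.8 kcal/mol for the formyl member; the cyano member's is the lower by 1.4 kcal/mol.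

From electronic energy to free energy the cyano member's barrier moves by -4.9 kcal/mol and the formyl member's by -4.5 kcal/mol; the formyl member's barrier less the cyano member's makes a gap of +1.0 kcal/mol before the change and of +1.4 kcal/mol after, a move of 0.4 kcal/mol.

Taking the counted pairs of the class together, 128 pairs of 92 reactions, barriers move by 4.3 kcal/mol in the median, gaps by 0.4 kcal/mol, each taken without its sign; in eight of ten pairs the gap moves by 0.8 kcal/mol at most; 67 of the pairs have a gap that is called in electronic energy: in free energy the order is kept in 53 of these, turned round in none and too close to call in 14; the count takes in this pair too.

Should a further pair of this class come up, the estimate of the gap in free energy is the gap in electronic energy, to within 0.8 kcal/mol in eight cases of ten; a barrier by itself moves by 4.3 kcal/mol in the median, at least twice as far as a gap (0.4 kcal/mol); none of these numbers says how accurate the harmonic treatment is.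

This pair's gap moves by 0.4 kcal/mol, within the allowance of 0.8 kcal/mol; the order of the two is too close to call in electronic energy and called in free energy, with the cyano member the lower.

How often such an estimate holds was counted on some computed cases of the class; for further cases it may hold less often.

The electronic barriers are better taken from ωB97M-V/def2-TZVP, which on the same geometries gives 37.7 kcal/mol for the cyano member and 39.5 kcal/mol for the formyl member.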